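Which groups sit on or next to the reacting atoms of this step, drawn as `CC(=O)c1ccc([C@@:7]2(C(F)(F)F)[CH2:3][C:6](=O)[O:1]2)cc1>>CC(=O)c1ccc([C:7](C(F)(F)F)=[O:1])cc1.O=[C:6]=[CH2:3]`?

The step drawn here, read from left to right, is a [2+2] cycloreversion of a beta-lactone to a ketene and a carbonyl compound.

The reactant is `CC(=O)c1ccc([C@@:7]2(C(F)(F)F)[CH2:3][C:6](=O)[O:1]2)cc1`, and its ring holds four atoms: one oxygen and three carbons. C7 bears the trifluoromethyl group and a benzene ring, and that benzene ring carries an acetyl group at the position opposite C7. The acetyl group stands outside the list of bonds that change. C3 is a methylene carbon with two hydrogens, and it links C7 to C6. C6 is the carbonyl carbon of the lactone: it bears an oxygen outside the ring through a double bond. O1 is the ring oxygen, and it links C6 to C7.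

Which bonds are lost? Two ring bonds break, C3-C7 and O1-C6. They are opposite sides of the ring. C3-C7 joins the methylene carbon to the carbon with the trifluoromethyl group, and O1-C6 joins the ring oxygen to the carbonyl carbon.

What becomes of the two remaining ring bonds? C3-C6 rises to a double bond, and C7-O1 rises to a double bond.

What leaves the step? The ring is gone, and two molecules stand in its place. One is the carbonyl compound `CC(=O)c1ccc([C:7](=[O:1])C(F)(F)F)cc1`, in which C7 is now a ketone carbon, doubly bonded to O1 and still bearing the trifluoromethyl group and the benzene ring. The other is the ketene `[CH2:3]=[C:6]=O`, with its new double bond between the methylene carbon C3 and C6.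

On geometries from B3LYP-D3(BJ)/def2-SVP throughout: electronic energies in the gas phase, with barriers from the reactant at its lowest located minimum.

53.0 kcal/mol at B3LYP-D3(BJ)/def2-SVP, 50.4 kcal/mol at B3LYP-D3(BJ)/def2-TZVP: this step's barrier moves by -2.6 kcal/mol between the two. The class's own record, 164 steps computed alike: a median move of -2.8 kcal/mol, eight of ten from -3.6 kcal/mol to -2.3 kcal/mol: this step lies inside that span. What to allow for on a next step of this class computed alike: 0.8 kcal/mol around the barrier at B3LYP-D3(BJ)/def2-SVP with the class's median added, as in eight of ten or more of these steps. On this step itself 53.0 kcal/mol with the median added gives 50.2 kcal/mol, 0.2 kcal/mol from the 50.4 kcal/mol at B3LYP-D3(BJ)/def2-TZVP: within that allowance; taken as it is, the barrier at B3LYP-D3(BJ)/def2-SVP misses that at B3LYP-D3(BJ)/def2-TZVP by 2.6 kcal/mol; this step is itself among the 164 steps counted. With the geometries unchanged, a better level, ωB97M-V/def2-TZVP, gives this step a barrier of 58.6 kcal/mol.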